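`C/[N:6]=[C:8](N)/[C:9](O)=[CH:7]\C`

The bonds to account for are C7-N6, C9-C7, C8-C9 and C8-N6, all four in the step `C/[N:6]=[C:8](N)/[C:9](O)=[CH:7]\C>>C[N:6]1[C:8](N)=[C:9](O)[C@H:7]1C`. Its class: steps of two public data sets, computed anew, in which bonds between the same elements form, break and change their order in the same pattern.

The reactant is an open chain. Its backbone runs N6, C8, C9, C7, with double bonds at C8-N6 and C9-C7 and a single bond at C8-C9 between them. N6 bears a methyl group. C8 bears an amino group and, with N6, forms an amidine unit. C9 bears a hydroxyl group and carries the enol double bond to C7. C7 bears one hydrogen and a methyl group and stands at the other end of the chain from N6. Both double bonds are drawn with a defined geometry.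

The two ends of the chain have to meet. C7-N6 forms, and this is the one new bond of the step. Nothing breaks as drawn: the other three changes are changes of bond order. C9-C7 drops to a single bond, C8-N6 drops to a single bond, and C8-C9 rises to a double bond. The amino group, the hydroxyl group and both methyl groups stay on the atoms that carried them, and every bond to hydrogen stays in place. At the saddle point the reacting atoms form a ring of four atoms: N6, C8, C9 and C7.

The product is a four-membered ring of one nitrogen and three carbons, with its double bond between the carbons that bear the amino and hydroxyl groups. C7 is now a stereocentre, drawn as one configuration.

The geometries come from B3LYP-D3(BJ)/def2-SVP; the barriers, electronic energies in the gas phase, count from the minimum at the reactant end of the path. Between B3LYP/def2-SVP and B3LYP-D3(BJ)/def2-SVP this step's barrier moves by -0.5 kcal/mol: from 53.6 kcal/mol to 53.1 kcal/mol. That move has a median of -0.1 kcal/mol in its class (261 steps computed alike) and runs from -0.7 kcal/mol to +0.4 kcal/mol in eight of ten: this step lies inside that span. The class's median move, -0.1 kcal/mol, is small: what counts on a next step of this class computed alike is the allowance: the barrier at B3LYP/def2-SVP with the median added came within 0.6 kcal/mol of the barrier at B3LYP-D3(BJ)/def2-SVP in eight of ten or more of these steps. For this step the sum is 53.5 kcal/mol and the barrier at B3LYP-D3(BJ)/def2-SVP 53.1 kcal/mol: 0.4 kcal/mol apart, within the allowance; without the median added the miss is 0.5 kcal/mol; this step is itself among the 261 steps counted.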